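The bonds to be made and broken can be read from the labelled reaction `C[N+:7](C)([O-:2])[CH:1]1CC(C(F)F)(C(F)F)[CH2:8]1>>C[N:7](C)[OH:2].FC(F)C1(C(F)F)C[CH:1]=[CH:8]1`. H8-O2 is the new bond, while H8-C8 and C1-N7 are lost. In the reactant, N7 carries a formal positive charge and O2 a formal negative charge; N7 also bears two methyl groups and is attached to C1. C1 belongs to a ring of four carbon atoms, and its ring neighbour C8 carries H8. The next ring atom beyond C8 bears two difluoromethyl groups, and a methylene group closes the ring back to C1. A chain of five atoms therefore runs from O2 through N7, C1 and C8 to H8. On the product side, C8-C1 rises to a double bond in the four-membered ring of `FC(F)C1(C(F)F)[CH:8]=[CH:1]C1`, and N7 and O2 end up in `C[N:7](C)[OH:2]`, where O2 carries the former H8 and neither atom has a formal charge. As drawn, from left to right, this step is a Cope elimination.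

The saddle point and the minima on both sides were optimised at B3LYP-D3(BJ)/def2-SVP. The two other levels, M06-2X/6-31G(d) and ωB97M-V/def2-TZVP, are single points on those geometries. How high is the barrier at each of the three levels, and how far apart do the numbers lie? What does the reaction energy come to at each?

Unless something else is named, an energy here is an electronic energy at B3LYP-D3(BJ)/def2-SVP in the gas phase and a barrier is counted from the reactant at its lowest located minimum. For the geometry's own level, the calculation gives this step a barrier of 24.9 kcal/mol in electronic energy above the reactant at its lowest located minimum at B3LYP-D3(BJ)/def2-SVP in the gas phase. The whole step comes with a reaction energy of 18.8 kcal/mol in electronic energy between the separate, relaxed molecules of the two sides at B3LYP-D3(BJ)/def2-SVP in the gas phase.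

The single point at M06-2X/6-31G(d) is the next to consider. It yields a barrier of 31.9 kcal/mol in electronic energy above the reactant at its lowest located minimum at M06-2X/6-31G(d)//B3LYP-D3(BJ)/def2-SVP in the gas phase. For the two sides of the reaction, the same single points give a reaction energy of 22.5 kcal/mol in electronic energy between the separate, relaxed molecules of the two sides at M06-2X/6-31G(d)//B3LYP-D3(BJ)/def2-SVP in the gas phase. With B3LYP-D3(BJ)/def2-SVP as the reference, M06-2X/6-31G(d)//B3LYP-D3(BJ)/def2-SVP gives a barrier, counted from the reactant at its lowest located minimum, that is 7.0 kcal/mol higher, in electronic energy in the gas phase.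

The remaining level is ωB97M-V/def2-TZVP. Here the saddle point stands at a barrier of 32.3 kcal/mol in electronic energy above the reactant at its lowest located minimum at ωB97M-V/def2-TZVP//B3LYP-D3(BJ)/def2-SVP in the gas phase. The reactant and the two products are then separated by a reaction energy of 18.1 kcal/mol in electronic energy between the separate, relaxed molecules of the two sides at ωB97M-V/def2-TZVP//B3LYP-D3(BJ)/def2-SVP in the gas phase. With B3LYP-D3(BJ)/def2-SVP as the reference, ωB97M-V/def2-TZVP//B3LYP-D3(BJ)/def2-SVP gives a barrier, counted from the reactant at its lowest located minimum, that is 7.4 kcal/mol higher, in electronic energy in the gas phase.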